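Student: How high is the barrier when the ketone group of this dienone closes onto its own enol end, and how near did a forecast from the structures alone come?

Let us begin with what the forecaster could see, and what it could not see. It had the two drawn structures, the reactant `C[C:5](/C=C\[CH:4]=[CH:2]\O)=[O:6]` and the product `C[C:5]12C=C[CH:4]1[CH:2](O)[O:6]2`, the list of bonds that change, and the method that was going to be applied. It had no energy, no distance and no bond order from the calculation.

Read the drawing with me. C5 is the carbonyl carbon; it bears the methyl group and the doubly bonded O6. At the other end of the chain C2 bears the hydroxyl group and is doubly bonded to C4. In the product C5-C4 forms and C2-O6 forms. C2-C4 drops to a single bond, and C5-O6 drops to a single bond. The four atoms C5, C4, C2 and O6 thus make up a ring of four, joined along C5-C4 to a second ring of four that keeps one carbon-carbon double bond.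

Now the reasoning from the structures. The forecaster reasoned that C4 would act as the nucleophilic end of the enol and that C5 would be the electrophilic partner. It therefore expected the carbon-carbon contact to be the closer of the two at the saddle point. The forecaster pictured positive charge gathering on C2 next to its hydroxyl group, with O6 turning alkoxide-like, and it expected the carbon-oxygen contact to be the more stretched one. On the energy, the forecaster argued that a thermal closure of a carbonyl group onto an alkene should be unfavourable by symmetry. It thought that separating charge without a surrounding medium would cost energy as well. It also reasoned that two fused rings of four atoms would make themselves felt on the way up. With one bond judged to be made to a greater degree than the other, the forecaster concluded that the transition state should lie centrally between the two ends.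

Then comes the calculation, geometry to begin with. The saddle point shows C5-C4 at 1.93 Å and C2-O6 at 1.96 Å at the transition state. For comparison, the finished bicycle has a C5-C4 distance of 1.56 Å at the product end of the path and a C2-O6 distance of 1.43 Å. A word on definitions is needed here: the bond orders are of Wiberg's kind, in the IAO basis and the charges are IAO charges. On that footing, the bond order of C5-C4 at the transition state, 0.49, is larger than that of C2-O6, 0.34. Measured against the product, C5-C4 has covered 52% of the way to its product bond order at the transition state, and C2-O6 has covered 35% of the way to its product bond order. The charges at the two oxygen-side atoms come out as 0.30 e on C2 and -0.60 e on O6. As for the course of the path, along the path the bonds change in one stage.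

Your question was about the height, and that needs a convention: barriers are counted from the minimum at the reactant end of the path; unless something else is named they are given in electronic energy, in the gas phase, at B3LYP-D3(BJ)/def2-SVP. The calculation gives a barrier of 68.0 kcal/mol in electronic energy above the minimum at the reactant end of the path at B3LYP-D3(BJ)/def2-SVP in the gas phase. For the whole step it gives a reaction energy of 29.4 kcal/mol in electronic energy between the minima at the two ends of the path at B3LYP-D3(BJ)/def2-SVP in the gas phase.

Now we can go through the items one by one. On the carbon-carbon distance: the blind forecast of 2.05 Å for C5-C4 at the transition state came out 0.12 Å too long, which counts as a hit. On the carbon-oxygen distance: the forecast of 2.35 Å for C2-O6 came out 0.39 Å too long. On the place of the saddle point along the path: the blind forecast that the transition state would be central holds: the transition state is central. On the height: the blind forecast of 42.0 kcal/mol for the barrier in electronic energy above the minimum at the reactant end of the path at B3LYP-D3(BJ)/def2-SVP in the gas phase came out 26.0 kcal/mol too low. For steps of this kind the more reliable ωB97M-V/def2-TZVP puts the reaction energy about 7 kcal/mol lower than B3LYP-D3(BJ)/def2-SVP does, which would make it about +22 kcal/mol for this step. ωB97M-V/def2-TZVP also gives this step a barrier of 63.3 kcal/mol.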